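`CC(=O)OCC/[C:1]([CH2:3]COC(C)=O)=[O+:5]/[O-:8]>>CC(=O)OCC/[C:1](=[CH:3]/COC(C)=O)[O:5][OH:8]`

`N#CC/[C:1]([CH2:3]C#N)=[O+:5]/[O-:8]>>N#CC/[C:1](=[CH:3]/C#N)[O:5][OH:8]`

Read from left to right, both reactions drawn here are of one class: each is a 1,4-shift of a hydrogen from the syn alkyl group of a carbonyl oxide to its end oxygen.

What stays the same in the acetoxymethyl member and the cyano member is the reacting core and its labels. Each reactant is a carbonyl oxide with two carbon arms on its central carbon. C1 is double-bonded as drawn to O5, which carries the positive formal charge, and O5 is joined to the end oxygen O8, which carries the negative one. One arm of C1 begins at C3, the carbon that holds the migrating hydrogen H3. In both reactions H3-O8 forms and H3-C3 breaks. C3-C1 rises to a double bond, and C1-O5 drops to a single bond.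

The one group that is changed stands on C3, the atom from which H3 departs, and is therefore attached directly to a reacting atom. In the acetoxymethyl member it is an acetoxymethyl group, a methylene carrying an acetate ester through oxygen. In the cyano member it is a cyano group, bound through its carbon. The same group also stands on the methylene of the other arm of C1, further off from the hydrogen shift. Each product is a neutral vinyl hydroperoxide. Its alkene joins C1 and C3, C1 carries the chain of O5, O8 and H3, and C3 keeps its group and one hydrogen.

A barrier means, for both members, the height above the reactant at its lowest located minimum; the energies in both media rest on the geometries optimised in the gas phase; the kind of energy and the level stay the same throughout: electronic energy, at B3LYP-D3(BJ)/def2-SVP; gaps of 1.0 kcal/mol or less are left uncalled. The acetoxymethyl member's barrier stands at 17.3 kcal/mol and the cyano member's at 16.6 kcal/mol in the gas phase: 0.7 kcal/mol apart, and so too close to call. In a conductor-like polarizable continuum model of toluene the calculation gives 18.4 kcal/mol for the acetoxymethyl member and 16.8 kcal/mol for the cyano member; the gap is 1.6 kcal/mol, and the lower barrier is the cyano member's. The change from the gas phase to the conductor-like model of toluene moves the acetoxymethyl member's barrier by +1.1 kcal/mol and the cyano member's by +0.2 kcal/mol: the gap (the cyano member's barrier less the acetoxymethyl member's) goes from -0.7 kcal/mol to -1.6 kcal/mol and so moves by 0.9 kcal/mol. Over 82 counted pairs, made of 38 reactions of this class, by size, the median move is 1.1 kcal/mol for a barrier and 0.4 kcal/mol for a gap, and eight gaps of ten move by 1.0 kcal/mol or less; of the 54 pairs whose gap is called in the gas phase, the order in the conductor-like model of toluene is the same in 48, the reverse in none and too close to call in 6; this pair is among those counted. As for a further pair of this class, the gap in the conductor-like model of toluene is estimated as the gap in the gas phase, plus or minus 1.0 kcal/mol in eight cases of ten; the barriers themselves move at least twice as far: 1.1 kcal/mol in the median against 0.4 kcal/mol; these numbers leave aside how near the continuum model comes to the truth. With 0.9 kcal/mol, the move of this pair's gap lies within the allowance of 1.0 kcal/mol; the order of the two is too close to call in the gas phase and called in the conductor-like model of toluene, with the cyano member the lower.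

How often such an estimate holds was counted on some computed cases of the class; for further cases it may hold less often.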